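A: Two bonds matter in `Cn1c2sc(nc2[c:4](c(c1=O)C(=O)OC)[O-:6])Cc1ccc(cc1)F.[CH3:8][Cl:3]>>[CH3:8][O:6][c:4]1c(C(OC)=O)c(n(C)c2sc(Cc3ccc(F)cc3)nc21)=O.[Cl-:3]`: O6-C8 forms and C8-Cl3 breaks. As drawn, the step is an SN2 attack on an alkyl halide by an aryloxide.

B: Read the drawing for me. Where do the reacting atoms sit?

A: O6 stands on the ring carbon C4, next to the carbon bearing the ester group, and carries the formal negative charge. C8 is the methyl carbon of the chloromethane. In the product C8 is a methyl group on O6, and Cl3 is a chloride ion.

B: How high is the saddle point, and which kind of energy and which zero belong to that height?

A: To begin with one convention: barriers start from the isolated molecules, in gas-phase electronic energy, save where noted. The origin of energies and geometries is OrbMol v2 (a neural network potential). The calculation gives the step a 7.5 kcal/mol barrier above the separated molecules, in electronic energy. The barrier is that of one starting conformer.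

B: That is bare electronic energy. What does free energy give for the same saddle point?

A: The step carries a 19.9 kcal/mol barrier above the separate molecules, in free energy (low modes after Grimme, 1 atm and 298 K). Free energy instead of electronic energy lifts the barrier measured from the separate molecules by 12.4 kcal/mol.

B: What does the treatment of low modes do?

A: Each vibration's entropy is taken between that of an oscillator on an ideal spring and that of a free rotor, the softer the vibration the closer to the rotor.

B: The substrate and the chloromethane are two partners. What other zero is there, and how far does it lie from the first?

A: The other zero gives the step an 18.4 kcal/mol barrier above the complex of the two partners, in electronic energy. Counting from the partners' complex instead of the separated molecules puts 10.9 kcal/mol on the electronic barrier.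

B: And in free energy at that zero?

A: There this step has a 19.5 kcal/mol barrier above the partners' complex, in free energy. The potential approximates ωB97M-V in def2-TZVPD.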